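Notes to self on this pair. In `[CH2:6]=[CH:3][C@H:1]([O:5][C:7](=[CH2:9])C)c1ccco1` C1 carries a 2-furyl ring, O5 and a vinyl group made of C3 and C6. O5 links on to C7, which bears a methyl group and the methylene end C9. The other member, `[CH2:6]=[CH:3][C@@H:1]([O:5][C:7](=[CH2:9])C)c1ccccn1`, has a 2-pyridyl ring in that place on C1. The one change sits right on a reacting atom. As drawn, O5-C1 breaks and C9-C6 forms, C7-O5 and C1-C3 each rise to a double bond, and C9-C7 and C3-C6 each drop to a single bond. At the transition state the reacting atoms form a ring of six atoms, a boat in both members.

The forecaster reasoned that positive charge would build up at the transition state on the fragment holding C1, C3 and C6. It thought that a group on C1 able to push electron density into that fragment should lower the barrier. The forecaster expected the furyl ring to do this well and the pyridyl ring to do it poorly because of the pull of its ring nitrogen. It expected the 2-furyl member to have the lower barrier, and it guessed a value for the gap.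

What follows is electronic energy at ωB97M-V/def2-TZVP on geometries from B3LYP-D3(BJ)/def2-SVP in the gas phase wherever nothing else is named, with each barrier counted from the reactant at its lowest located minimum. The blind forecast that the 2-furyl member would have the lower barrier holds: the barrier in electronic energy above the reactant at its lowest located minimum at ωB97M-V/def2-TZVP//B3LYP-D3(BJ)/def2-SVP in the gas phase for the 2-furyl member, 30.7 kcal/mol, is lower than that for the 2-pyridyl member, 33.9 kcal/mol. On the size of the gap, the blind forecast of 2.5 kcal/mol for the gap by which the 2-furyl member would lie below the other, both barriers taken in electronic energy above the reactant at its lowest located minimum at ωB97M-V/def2-TZVP//B3LYP-D3(BJ)/def2-SVP in the gas phase, came out 0.7 kcal/mol too small, which counts as a hit. The barrier in electronic energy above the reactant at its lowest located minimum at ωB97M-V/def2-TZVP//B3LYP-D3(BJ)/def2-SVP in the gas phase of the 2-pyridyl member lies 3.2 kcal/mol above that of the 2-furyl member.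

Now the transition states. Bond orders are Wiberg bond orders in the IAO basis, at B3LYP-D3(BJ)/def2-SVP. The ring sits on C1. The bond to ask about next is O5-C1, and then C9-C6. For the breaking bond and the overall progress, the two members are about the same in the O5-C1 distance and the mean share of their change in bond order that the two forming and breaking bonds have made, all at the transition state. The 2-furyl saddle point has C9-C6 at 2.66 Å and O5-C1 at 2.00 Å at the transition state of the 2-furyl member, and the 2-pyridyl one has C9-C6 at 2.60 Å and O5-C1 at 1.99 Å at the transition state of the 2-pyridyl member. At the forming end, C9-C6 at the transition state of the 2-pyridyl member, 2.60 Å, is shorter than that bond at the transition state of the 2-furyl member, 2.66 Å. Within each structure, O5-C1 is further along than C9-C6 at the transition state of the 2-furyl member, and at the transition state of the 2-pyridyl member, C9-C6 is less advanced than O5-C1. On how evenly the two bonds change, the synchronicity at the transition state of the 2-furyl member, 0.47, is smaller than that at the transition state of the 2-pyridyl member, 0.53.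

For the step as a whole, the reaction energy in electronic energy between the separate, relaxed molecules of the two sides at ωB97M-V/def2-TZVP//B3LYP-D3(BJ)/def2-SVP in the gas phase for the 2-pyridyl member, -21.7 kcal/mol, is higher than that for the 2-furyl member, -25.0 kcal/mol. Finally, the barrier in electronic energy above the reactant at its lowest located minimum at B3LYP-D3(BJ)/def2-SVP in the gas phase for the 2-pyridyl member, 25.6 kcal/mol, is higher than that for the 2-furyl member, 21.7 kcal/mol.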